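`C1OC[C:1]1=[N:6][OH:7]`

Question: follow the shift of H7 from O7 to N6 in `ON=C1COC1` along its computed path, and say where the transition state lies and what the barrier is.

The answer starts with the drawn structures. The reactant, with labels `C1OC[C:1]1=[N:6][OH:7]`, is an oxime. C1 is a member of a four-membered ring that also holds two methylene groups and an ether oxygen. C1 is doubly bonded to N6, N6 is singly bonded to O7, and O7 bears H7. N6 has no hydrogen in the reactant. The product, `C1OC[C+:1]1[NH:6][O-:7]`, keeps the ring and the chain from C1 over N6 to O7. The former H7 now sits on N6, O7 is drawn with a negative formal charge, and C1 is drawn with a positive one. Reading the two drawings side by side, N6-H7 forms and O7-H7 breaks. N6-C1 drops to a single bond. The two atoms between which H7 moves are direct neighbours, joined by the nitrogen-oxygen bond, which is drawn single on both sides.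

Three things are open. How far along the stretch of bond change does the transition state lie? Do the bonds change in one stage or in several? How high is the barrier?

Two conventions come in at this point. For the energies, what follows is electronic energy at B3LYP-D3(BJ)/def2-SVP in the gas phase wherever nothing else is named, with each barrier counted from the minimum at the reactant end of the path. For the bonding, the charges are IAO charges and the bond orders are of Wiberg's kind, in the IAO basis.

On the shape of the path, along the path the bonds change in one stage.

Now the walk from the reactant end. The thing to look at is H7 and its two distances, one to the oxygen it leaves and one to the nitrogen it goes to. At a point where H7 stands between its two partners, 57% into the stretch of the path in which the bonds change, the electronic energy at B3LYP-D3(BJ)/def2-SVP in the gas phase stands at 53.4 kcal/mol above the minimum at the reactant end of the path; N6-H7 is 1.20 Å long (bond order 0.37), O7-H7 is 1.19 Å long (0.44). For each of the two bonds there is also a mark of progress: O7-H7 reaches half of its change at 55% of the stretch of the path in which the bonds change, and N6-H7 reaches half of its change at 61% of that stretch.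

Where is the top of the path? In the calculation, the transition state comes at 74% of that stretch, and judged by how far the bond changes have come, the transition state is late. The height of that top is a barrier in electronic energy above the minimum at the reactant end of the path at B3LYP-D3(BJ)/def2-SVP in the gas phase that comes to 57.4 kcal/mol. A single-point energy on the same geometries yields a barrier in electronic energy above the minimum at the reactant end of the path at ωB97M-V/def2-TZVP//B3LYP-D3(BJ)/def2-SVP in the gas phase that comes to 59.2 kcal/mol.

What remains is the side of the path beyond the top, toward the product. There the thing to look at is again H7: what is left of its link to O7, and how its bond to N6 stands. Close to the product end of the stretch, 91% into the stretch of the path in which the bonds change, the electronic energy at B3LYP-D3(BJ)/def2-SVP in the gas phase stands at 53.9 kcal/mol above the minimum at the reactant end of the path; N6-H7 is 1.07 Å long (bond order 0.70), O7-H7 is 1.42 Å long (0.12).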